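The 4-pyridyl member: `c1cc([C@@H:6]([O:5][CH:3]=[CH2:9])[CH:2]=[CH2:7])ccn1>>c1cc(/[CH:6]=[CH:2]/[CH2:7][CH2:9][CH:3]=[O:5])ccn1`. The isobutyl member: `CC(C)C[C@H:6]([O:5][CH:3]=[CH2:9])[CH:2]=[CH2:7]>>CC(C)C/[CH:6]=[CH:2]/[CH2:7][CH2:9][CH:3]=[O:5]`.

Taken from left to right as drawn, the one reaction is a Claisen-type [3,3]-sigmatropic rearrangement of an allyl vinyl or allyl aryl ether, sulfide or amine and so is the other.

The single change between the two structures is the group on C6: a 4-pyridyl group in the 4-pyridyl member, an isobutyl group in the isobutyl member. The left-hand side of each reaction is an open-chain ether in which O5 links C6 to C3. C3 is double-bonded to C9, and C6 also carries C2, which is double-bonded to C7. The right-hand side of each reaction is an open-chain aldehyde, with the atoms in the sequence C6, C2, C7, C9, C3, O5. The new bond is C9-C7, and O5-C6 is lost. C3-O5 rises to a double bond, which makes C3 the aldehyde carbon, and C6-C2 rises to a double bond, drawn trans. C9-C3 and C2-C7 each drop to a single bond. In both members the group is bonded directly to C6, on either side of the reaction, and C6 is an atom whose bonds change. On the left-hand side, C6 also holds O5; on the right-hand side, it is one end of the new double bond. C2 lies between C6 and the new bond at C7. The isobutyl group joins C6 through its methylene carbon, the 4-pyridyl group through the ring carbon opposite the ring nitrogen.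

Reactants and products keep their gas-phase structures, and the solvent model is applied to these in a single-point calculation; lower means further towards the negative; at 1.0 kcal/mol or less apart, two reaction energies are too close to call; right-hand side less left-hand side, taken between the reactant and the product, each at its lowest located minimum: that is either member's reaction energy; only the medium changes; the reaction energies stay electronic and at B3LYP-D3(BJ)/def2-SVP.

In the gas phase the 4-pyridyl member shows a reaction energy of -21.1 kcal/mol, the isobutyl member one of -18.0 kcal/mol; the difference comes to 3.1 kcal/mol, and the lower value belongs to the 4-pyridyl member.

Taken in a conductor-like polarizable continuum model of acetonitrile, the reaction energy is -23.6 kcal/mol in the 4-pyridyl member's case and -19.4 kcal/mol in the isobutyl member's, so that the 4-pyridyl member lies 4.2 kcal/mol lower.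

The difference, the isobutyl member's reaction energy less the 4-pyridyl member's, is itself a reaction energy: that of a formal exchange, the isobutyl member's reaction run forwards and the 4-pyridyl member's run backwards.

The shifts from the gas phase to the conductor-like model of acetonitrile are -2.5 kcal/mol (the 4-pyridyl member) and -1.4 kcal/mol (the isobutyl member); the difference reads +3.1 kcal/mol in the gas phase and +4.2 kcal/mol in the conductor-like model of acetonitrile and so changes by 1.1 kcal/mol.

For 1,477 pairs from 1,515 reactions of the class, a reaction energy shifts by 1.1 kcal/mol in the median, a difference by 0.5 kcal/mol (sizes only); eight in ten differences change by 1.1 kcal/mol at most; for the 1,083 pairs that can be ranked in the gas phase, the ranking in the conductor-like model of acetonitrile is the same in 952, reversed in none and too close to call in 131; that count includes this pair.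

Looking ahead to the next pair of this class, no correction is applied: the difference in the gas phase is taken over in the conductor-like model of acetonitrile, and eight times out of ten that misses by 1.1 kcal/mol or less; the ranking is kept in 952 of 1,083 ranked pairs; one reaction energy alone shifts by 1.1 kcal/mol in the median, at least double the 0.5 kcal/mol of a difference; the counts compare one setting with the other and give no verdict on the continuum model.

For this pair the rule is off by 1.1 kcal/mol, a miss within the 1.1 kcal/mol that covers eight pairs in ten; the ranking is the same both times: the 4-pyridyl member lies lower in the gas phase and in the conductor-like model of acetonitrile.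

How often such an estimate holds was counted on some computed cases of the class; for further cases it may hold less often.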